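Two groups sit at one and the same spot in these two reactions, and the drawings settle that much before any energy is needed. The trifluoromethoxy member runs as `CC[C:2]#[N+:6][N-:8]C.C/[CH:1]=[CH:3]\OC(F)(F)F>>CC[C:2]1=[N:6][N:8](C)[C@@H:3](OC(F)(F)F)[C@H:1]1C`. The cyanomethyl member runs as `CC[C:2]#[N+:6][N-:8]C.C/[CH:1]=[CH:3]\CC#N>>CC[C:2]1=[N:6][N:8](C)[C@H:3](CC#N)[C@@H:1]1C`. The molecule `CC[C:2]#[N+:6][N-:8]C` is common to both, with an ethyl group on C2 and a methyl group on N8. On the alkene, C1 carries a methyl group and C3 carries the group that varies. Which bonds have to change? C2-C1 forms, N8-C3 forms, C1-C3 drops to a single bond, C2-N6 drops to a double bond, and a ring of five atoms closes. The change therefore sits directly on an atom that gains a bond. In the trifluoromethoxy member an oxygen stands on C3 itself, while in the cyanomethyl member a methylene carbon stands between C3 and the cyano group.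

What might that difference do? The forecaster reasoned that the cyanomethyl alkene would behave like a plain dialkyl alkene. The forecaster expected the oxygen lone pairs to stabilize the partial positive charge that should develop at C3 while C2-C1 ran ahead of N8-C3. The forecaster judged that this stabilization would outweigh the repulsion between those lone pairs and the incoming nitrogen. The forecaster concluded that the trifluoromethoxy member would have the lower barrier, and that the fluorines would keep the margin small by draining the oxygen's donor power.

What follows is electronic energy at ωB97M-V/def2-TZVP on geometries from B3LYP-D3(BJ)/def2-SVP in the gas phase, with each barrier counted from the separated molecules, wherever nothing else is named. First the direction: the blind forecast that the trifluoromethoxy member would have the lower barrier does not hold: the barrier in electronic energy above the separated molecules at ωB97M-V/def2-TZVP//B3LYP-D3(BJ)/def2-SVP in the gas phase for the cyanomethyl member, 4.2 kcal/mol, is lower than that for the trifluoromethoxy member, 7.3 kcal/mol. The blind forecast of 1.5 kcal/mol for the gap by which the trifluoromethoxy member would lie below the other, both barriers taken in electronic energy above the separated molecules at ωB97M-V/def2-TZVP//B3LYP-D3(BJ)/def2-SVP in the gas phase, came out 4.6 kcal/mol too large.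

How far apart do the two barriers stand? In the calculation, the barrier in electronic energy above the separated molecules at ωB97M-V/def2-TZVP//B3LYP-D3(BJ)/def2-SVP in the gas phase of the trifluoromethoxy member lies 3.1 kcal/mol above that of the cyanomethyl member.

What has to be known next is what each transition state looks like, and for that the terms need fixing: charges are IAO charges and bond orders are Wiberg bond orders in the IAO basis, at B3LYP-D3(BJ)/def2-SVP. How far along are the forming bonds, and how evenly do they change? The transition state is early in both members, and at the transition state of the cyanomethyl member, C2-C1 and N8-C3 are about equally far along. What of the two members side by side, at those bonds and at C2 and N8? The two members are about the same in the mean share of their change in bond order that the two forming bonds have made, the charge on C2, the charge on N8 and the synchronicity, all at the transition state.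

That leaves the two alkene carbons. The atom to ask about now is C3, the carrier of the varied group. At the saddle point, the charge on C3 at the transition state of the trifluoromethoxy member, 0.03 e, is more positive than that at the transition state of the cyanomethyl member, -0.14 e. Its neighbour C1 carries a methyl group in both members, and the charge on C1 at the transition state of the cyanomethyl member, -0.14 e, is more positive than that at the transition state of the trifluoromethoxy member, -0.18 e.

Where does the step end? The reaction energy in electronic energy between the separate, relaxed molecules of the two sides at ωB97M-V/def2-TZVP//B3LYP-D3(BJ)/def2-SVP in the gas phase for the trifluoromethoxy member, -75.6 kcal/mol, is lower than that for the cyanomethyl member, -73.0 kcal/mol.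

One check remains: what does the method behind the geometries say of the barriers? The barrier in electronic energy above the separated molecules at B3LYP-D3(BJ)/def2-SVP in the gas phase for the trifluoromethoxy member, 3.3 kcal/mol, is higher than that for the cyanomethyl member, 0.7 kcal/mol.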